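A: Start from the drawn reactant, `CS[C:5](=[S:4])[O:8][CH2:2][CH2:3]CCl`. C5 carries three heteroatoms: a methylthio group, the doubly bonded S4 and the oxygen O8. O8 is joined to the methylene C2, and C2 to C3, which bears H3 and a chloromethyl group.

B: And the product side?

A: Two molecules, `CS[C:5]([SH:4])=[O:8]` and `ClC[CH:3]=[CH2:2]`. H3 ends up on S4, and the carbon chain leaves as an alkene that keeps its chloromethyl group.

B: Then go through the bonds one at a time.

A: H3-S4 forms. H3-C3 breaks. C2-O8 breaks. C3-C2 rises to a double bond, O8-C5 rises to a double bond, and C5-S4 drops to a single bond.

B: Count the atoms involved: H3, S4, C5, O8, C2, C3.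

A: Yes. At the saddle point the reacting atoms form a ring of six atoms.

B: Now the energy. How high is the climb to that ring, and from which zero is it counted?

A: The convention comes before any number: the level is B3LYP-D3(BJ)/def2-SVP in the gas phase and the energies are given in electronic energy, unless something else is named; a barrier is counted from the reactant at its lowest located minimum.

B: Good. The barrier, then?

A: The optimised saddle point and minima yield a barrier in electronic energy above the reactant at its lowest located minimum at B3LYP-D3(BJ)/def2-SVP in the gas phase that comes to 40.8 kcal/mol.

B: And the two fragments against the reactant?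

A: For the step as a whole the calculation finds a 17.3 kcal/mol reaction energy in electronic energy between the separate, relaxed molecules of the two sides at B3LYP-D3(BJ)/def2-SVP in the gas phase.

B: A barrier is always a barrier at some level. What do the other levels give as single points on these same optimised structures? Take the levels that carry the same functional name.

A: With the same basis set and the dispersion term left away, in electronic energy in the gas phase, the change from B3LYP-D3(BJ)/def2-SVP to B3LYP/def2-SVP//B3LYP-D3(BJ)/def2-SVP moves the barrier, counted from the reactant at its lowest located minimum, by 0.6 kcal/mol, which counts as about the same.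

B: Its reaction energy?

A: Here the result is a 10.5 kcal/mol reaction energy in electronic energy between the separate, relaxed molecules of the two sides at B3LYP/def2-SVP//B3LYP-D3(BJ)/def2-SVP in the gas phase.

B: Next basis set.

A: For that one, in electronic energy in the gas phase, the change from B3LYP-D3(BJ)/def2-SVP to B3LYP/6-31G(d)//B3LYP-D3(BJ)/def2-SVP moves the barrier, counted from the reactant at its lowest located minimum, by 0.5 kcal/mol, which counts as about the same (this shift includes the effect of dropping the dispersion correction).

B: Then the triple-zeta set.

A: There, in electronic energy in the gas phase, the change from B3LYP-D3(BJ)/def2-SVP to B3LYP-D3(BJ)/def2-TZVP//B3LYP-D3(BJ)/def2-SVP lowers the barrier, counted from the reactant at its lowest located minimum, by 2.9 kcal/mol.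

B: With which reaction energy?

A: The computed value is a 10.4 kcal/mol reaction energy in electronic energy between the separate, relaxed molecules of the two sides at B3LYP-D3(BJ)/def2-TZVP//B3LYP-D3(BJ)/def2-SVP in the gas phase.

B: One level is left, under another functional name.

A: For it, in electronic energy in the gas phase, the change from B3LYP-D3(BJ)/def2-SVP to PBE0-D3(BJ)/def2-SVP//B3LYP-D3(BJ)/def2-SVP raises the barrier, counted from the reactant at its lowest located minimum, by 2.3 kcal/mol.

B: And the products at that level?

A: They come with a 21.2 kcal/mol reaction energy in electronic energy between the separate, relaxed molecules of the two sides at PBE0-D3(BJ)/def2-SVP//B3LYP-D3(BJ)/def2-SVP in the gas phase.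

B: Set all the barriers side by side for me.

A: Side by side, the barrier in electronic energy above the reactant at its lowest located minimum in the gas phase, always with the saddle point and the minima on both sides as optimised at B3LYP-D3(BJ)/def2-SVP, comes to 40.8 kcal/mol at B3LYP-D3(BJ)/def2-SVP, 40.4 kcal/mol at B3LYP/6-31G(d), 40.2 kcal/mol at B3LYP/def2-SVP, 38.0 kcal/mol at B3LYP-D3(BJ)/def2-TZVP and 43.2 kcal/mol at PBE0-D3(BJ)/def2-SVP.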